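Two reactions to keep side by side: the methyl member, `C[C:6](C)=[N+:2]=[N-:7].C[C:4](C)=[CH2:1]>>C[C:6]1(C)[N:2]=[N:7][C:4](C)(C)[CH2:1]1`, and the acetyl member, `C[C:6](C)=[N+:2]=[N-:7].CC(=O)[C:4](C)=[CH2:1]>>CC(=O)[C@:4]1(C)[N:7]=[N:2][C:6](C)(C)[CH2:1]1`.

The two reactions shown share their class: either one, taken from left to right as drawn, is a 1,3-dipolar cycloaddition of a diazo compound to an alkene.

Same in both: the left-hand side pairs the diazo compound `C[C:6](C)=[N+:2]=[N-:7]`, with C6 bonded to N2 and N2 to the terminal N7, with an alkene whose double bond joins the methylene end C1 to C4. The right-hand side is a single molecule, a five-membered ring running C6, N2, N7, C4, C1. Two bonds are new there: C6-C1 forms and N7-C4 forms. C6-N2 drops to a single bond, and C1-C4 drops to a single bond. The formal charges on N2 and N7 are gone too.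

The alkene of the methyl member is `[CH2:1]=[C:4](C)C`, with two methyl groups on C4; that of the acetyl member is `[CH2:1]=[C:4](C)C(C)=O`, with one methyl group and one acetyl group on C4. So the changed group is a methyl group in the methyl member and an acetyl group in the acetyl member. It sits directly on C4, an atom whose bonds change, on both sides of the reaction. On the right-hand side, C4 is the ring carbon bonded to N7 and C1, in `C[C:6]1(C)[CH2:1][C:4](C)(C)[N:7]=[N:2]1` and `CC(=O)[C@@:4]1(C)[CH2:1][C:6](C)(C)[N:2]=[N:7]1`. In the acetyl member's product, C4 bears four different substituents and is drawn with a defined configuration.

The four reaction energies are electronic energies, computed for the gas phase; either member's reaction energy is a difference between the separate, relaxed molecules of the two sides: right-hand side less left-hand side; at neither level is a structure relaxed again: reactants and products stand as optimised at B3LYP-D3(BJ)/def2-SVP; reaction energies are ranked with their signs, the more negative being the lower, and not ranked at 1.0 kcal/mol or less apart.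

The reaction energies at B3LYP-D3(BJ)/def2-SVP are -36.2 kcal/mol (the methyl member) and -35.3 kcal/mol (the acetyl member): a difference of 0.9 kcal/mol, too close to call.

At ωB97M-V/def2-TZVP, -43.8 kcal/mol is computed as the reaction energy of the methyl member, -42.3 kcal/mol as that of the acetyl member; the difference comes to 1.5 kcal/mol, and the lower value belongs to the methyl member.

The acetyl member's reaction energy less the methyl member's equals the energy of an exchange on paper, in which the acetyl member's reaction runs forwards and the methyl member's backwards.

As the level changes, the methyl member's reaction energy shifts by -7.6 kcal/mol, the acetyl member's by -7.0 kcal/mol; the difference between the two changes by 0.6 kcal/mol, from +0.9 kcal/mol to +1.5 kcal/mol.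

For 134 counted pairs from 154 reactions of the class, the median shift of a reaction energy is 5.8 kcal/mol in size, the median change of a difference 0.5 kcal/mol; eight in ten differences change by 1.3 kcal/mol or less; of 94 pairs with a lower member at B3LYP-D3(BJ)/def2-SVP, that member is still the lower at ωB97M-V/def2-TZVP in 79, the other one in none, and the call is too close in 15; the pairs counted for the class include this pair.

Given a further pair from this class, take the difference at ωB97M-V/def2-TZVP to be its value at B3LYP-D3(BJ)/def2-SVP: within 1.3 kcal/mol of that value eight times out of ten; the ranking is kept in 79 of 94 ranked pairs; single reaction energies are shifted at least twice as much, 5.8 kcal/mol against 0.5 kcal/mol in the median; the accuracy of either level is not what these counts test.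

Held against that rule, this pair's difference changes by 0.6 kcal/mol, within the rule's 1.3 kcal/mol; the call is too close at B3LYP-D3(BJ)/def2-SVP; at ωB97M-V/def2-TZVP the lower reaction energy belongs to the methyl member.

How often such an estimate holds was counted on some computed cases of the class; for further cases it may hold less often.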